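We put the step on the board: `Fc1ccc([C:2]#[N+:6][CH2-:3])cc1.CN(C)C(=O)[C:5]#[CH:9]>>CN(C)C(=O)[C:5]1=[CH:9][C:2](c2ccc(F)cc2)=[N:6][CH2:3]1`. The forecaster reasoned that C3 would act as a carbanion-like end with a high-lying filled orbital. It reasoned that the aryl group on C2 would stabilize the dipole only modestly, and it judged that the reactant would sit high in energy relative to the ring it can form. The forecaster expected the dimethylamide group to lower the empty orbital of the alkyne. It concluded that a very nucleophilic dipole and an electron-poor alkyne should meet over a low electronic barrier. The forecaster argued that bringing two molecules together should add a further cost in free energy. The forecaster reasoned that a strongly exergonic step with a low barrier should have an early transition state, and it expected both forming bonds to be long. It took C3 for the nucleophilic end, probably wrongly, since in such a nitrile ylide that end is usually C2, and so it expected C3 to lead, with C3-C5 the shorter forming bond. It expected C2-C9 to lag, since on that same premise the aryl-bearing C2 should be the less reactive end.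

Now we turn to the calculation, and we begin by naming what stands on the board. The step drawn here, read from left to right, is a 1,3-dipolar cycloaddition of a nitrile ylide to an alkyne. Partner A is `[CH2-:3][N+:6]#[C:2]c1ccc(F)cc1`, which bears C2, C3 and N6, and partner B is `[CH:9]#[C:5]C(=O)N(C)C`, which bears C5 and C9. The product as drawn, `CN(C)C(=O)[C:5]1=[CH:9][C:2](c2ccc(F)cc2)=[N:6][CH2:3]1`, holds a ring of five atoms. Two bonds form, C2-C9 and C3-C5. The bonds C9-C5 and C2-N6 are drawn triple on the left and double on the right. The path has a single stage.

We need a convention for the energies, so let us write it in the corner: energies are given in free energy (low modes after Grimme, 1 M) at PBE0-D3(BJ)/def2-TZVP//B3LYP-D3(BJ)/def2-SVP in the gas phase and a barrier is counted from the separated molecules, unless something else is named. Comparing the two sides of the step, the calculation gives a reaction energy that comes to -82.4 kcal/mol between the separate, relaxed molecules of the two sides, in free energy (low modes after Grimme, 1 M) at PBE0-D3(BJ)/def2-TZVP//B3LYP-D3(BJ)/def2-SVP in the gas phase. How high is the climb between them? In the calculation, the barrier in free energy (low modes after Grimme, 1 M) above the separated molecules in the gas phase, always with the saddle point and the minima on both sides as optimised at B3LYP-D3(BJ)/def2-SVP, comes to 11.8 kcal/mol at B3LYP-D3(BJ)/def2-SVP, 14.9 kcal/mol at M06-2X/6-311+G(d,p), 13.1 kcal/mol at M06-2X/6-31G(d), 15.5 kcal/mol at ωB97X-D/6-311+G(d,p) and 12.1 kcal/mol at PBE0-D3(BJ)/def2-TZVP. The blind forecast of 11.0 kcal/mol for the barrier in free energy (low modes after Grimme, 1 M) above the separated molecules at PBE0-D3(BJ)/def2-TZVP//B3LYP-D3(BJ)/def2-SVP in the gas phase lies 1.1 kcal/mol under the calculated value and counts as a hit.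

What does it cost to bend the two partners into the geometry of the saddle point? The electronic distortion energy of partner A at B3LYP-D3(BJ)/def2-SVP in the gas phase, 7.4 kcal/mol, is larger than that of partner B, 4.6 kcal/mol. Against that distortion stands an electronic interaction energy of -12.2 kcal/mol between the two distorted partners at the transition state at B3LYP-D3(BJ)/def2-SVP in the gas phase. The frontier levels come next. On the left of the board we write the HOMO of partner A at -5.5 eV at B3LYP-D3(BJ)/def2-SVP and the LUMO of partner A at -1.6 eV at B3LYP-D3(BJ)/def2-SVP. Beside them go the HOMO of partner B at -6.8 eV at B3LYP-D3(BJ)/def2-SVP and the LUMO of partner B at -0.9 eV at B3LYP-D3(BJ)/def2-SVP. Reading across the two columns, the gap from the HOMO of partner B to the LUMO of partner A at B3LYP-D3(BJ)/def2-SVP, 5.2 eV, is larger than the gap from the HOMO of partner A to the LUMO of partner B at B3LYP-D3(BJ)/def2-SVP, 4.6 eV.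

Now for the geometry. As a ruler we take C2-C9 at 1.48 Å at the product end of the path and C3-C5 at 1.50 Å. Moving to the saddle point, the optimised structure has C2-C9 at 2.35 Å at the transition state. The forecast of 2.45 Å for C2-C9 is 0.10 Å longer than the calculated value and counts as a hit. The second new bond appears there as C3-C5 at 2.66 Å. The forecast of 2.25 Å for C3-C5 is 0.41 Å shorter than the calculated value. The guess that C3-C5 would lead and C2-C9 lag does not hold: C2-C9 is the shorter forming bond.

Two more terms go on the board: by bond order is meant the Wiberg bond order in the IAO basis, by charge the IAO charge, at B3LYP-D3(BJ)/def2-SVP. Charge moves between the molecules as well: partner A has given up 0.17 e of charge at the transition state, and partner B has taken up 0.17 e of charge at the transition state. The computed structure carries a bond order of 0.24 for C2-C9 at the transition state and a bond order of 0.14 for C3-C5. How far has each new bond come? C2-C9 has covered 21% of the way to its product bond order, and C3-C5 has covered 14% of the way to its product bond order. On average the two forming bonds stand at 18% of their change in bond order. We also note a synchronicity of 0.78 at the transition state. The blind forecast that the transition state would be early holds: the saddle point is early.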